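We start with what stands on the board before anything changes: an imine carbon that carries a carboxylic acid group on one side and a primary amide group on the other, with the imine nitrogen bearing its hydrogen. The whole step is `[H]/N=[C:7](\[C:8](O)=[O:3])[C:2](N)=O>>N=[C:7]=[C:8](O)[O:3][C:2](N)=O`. In the product the amide carbon hangs on an oxygen of the former acid group: C2-O3 forms and C2-C7 breaks, and the reacting atoms make a ring of four at the transition state.

Atom by atom, the IAO charge, at B3LYP-D3(BJ)/def2-SVP, in e at the reactant end of the path, then at the transition state, then at the product end: C2 0.42, 0.53, 0.59; C7 0.09, -0.08, 0.13; C8 0.50, 0.44, 0.25; O3 -0.41, -0.41, -0.35.

C7 is the imine carbon, the atom between the acid group and the amide group, and at the transition state C7 is more negative than at the reactant end of the path, by 0.17 e, and than at the product end, by 0.21 e. C2 is the carbonyl carbon of the amide group, bonded to that group's nitrogen and oxygen, and on the way to the transition state C2 has become more positive by 0.11 e: the largest such shift among the labelled atoms.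

Once more in the order reactant end of the path, transition state, product end, the bonds that change have these Wiberg orders (IAO basis, at B3LYP-D3(BJ)/def2-SVP): C2-O3 0.00, 0.48, 1.00; C2-C7 0.93, 0.28, 0.01; C8-C7 0.93, 1.24, 1.69; C8-O3 1.81, 1.29, 0.92.

C2-C7 is the link from the amide carbon to the imine carbon, and C2-O3 is the new link to the carbonyl oxygen of the acid group; at the transition state C2-C7, which breaks, has gone through 71% of its change in bond order, the most among the bonds that form or break, and C2-O3, which forms, through 48%, the least. A synchronicity of 1 would mean that the bonds that form or break (C2-O3 and C2-C7) have all gone through the same share of their change in bond order at the transition state; it is 0.80, and the bonds that only change their order are not counted in it.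

The Wiberg orders of an atom's own changing bonds, summed at the reactant end of the path, then at the transition state, then at the product end: C7 (C2-C7 and C8-C7): 1.86, 1.52, 1.70, with its lowest value at the transition state; C2 (C2-O3 and C2-C7): 0.93, 0.76, 1.01, with its lowest value at the transition state. Where a labelled atom with two or more changing bonds is more negative at the transition state than at either end of the path, the sum of these bonds' orders is lowest at the transition state, by 0.10 or more against both ends, in 95 of every 100 such atoms in the steps computed for this set as this one was, neither lowest nor highest by that much in 5, and highest in 0; C7 belongs to the 95 with the lowest sum at the transition state.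

For the migration of the amide group from carbon to oxygen through this ring of four, our calculation gives a barrier in electronic energy above the minimum at the reactant end of the path at ωB97M-V/def2-TZVP//B3LYP-D3(BJ)/def2-SVP in the gas phase that comes to 83.1 kcal/mol.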